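`COC(=O)[N-:1]/[N+:9](C)=[N:4]/C.CO[C:8]#[C:5]C>>COC(=O)[N:1]1[N:9](C)[N:4](C)[C:8](OC)=[C:5]1C`

`C/[N:4]=[N+:9](\C)[N-:1]C(=O)C(F)(F)F.CO[C:8]#[C:5]C>>CO[C:8]1=[C:5](C)[N:1](C(=O)C(F)(F)F)[N:9](C)[N:4]1C`

Read from left to right, both reactions drawn here are of one class: each is a 1,3-dipolar cycloaddition of an azimine to an alkyne.

Same in both: the alkyne, the chain of three nitrogens and the labels. The alkyne carries a methoxy group on C8 and a methyl group on C5. In the azimine the chain runs N4, N9, N1. N4 carries a methyl group and is double-bonded to N9. N9 carries a methyl group and the formal plus charge. N1 carries the formal minus charge and the acyl group.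

Two bonds form: N4-C8 and N1-C5. So the methyl-bearing N4 joins the methoxy-bearing carbon, and N1 joins the methyl-bearing carbon. As drawn, no bond breaks. N4-N9 drops to a single bond. C8-C5, a triple bond in the alkyne, is a double bond in the product.

The one group that changes is the one on N1. The methoxycarbonyl member has a carbonyl carbon bearing a methoxy group there; the trifluoroacetyl member has a carbonyl carbon bearing a trifluoromethyl group. Either way the group sits directly on a reacting atom, the nitrogen that takes the new bond N1-C5.

Each product is a neutral five-membered ring, running N1, N9, N4, C8, C5, with its double bond between C8 and C5. Methyl groups stand on N9, N4 and C5, the methoxy group on C8, and the member's own group on N1.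

The kind of energy and the medium stay the same throughout: electronic energy, in the gas phase; at 1.0 kcal/mol or less a gap counts as too close to call; each structure is the one optimised at B3LYP-D3(BJ)/def2-SVP, whatever the level of its energy; a barrier means, for both members, the height above the separated molecules.

At M06-2X/def2-TZVP the calculation gives 13.6 kcal/mol for the methoxycarbonyl member and 15.0 kcal/mol for the trifluoroacetyl member; between the two lies a gap of 1.4 kcal/mol, the methoxycarbonyl member being the lower.

At ωB97M-V/def2-TZVP the barrier is 12.7 kcal/mol for the methoxycarbonyl member and 12.9 kcal/mol for the trifluoroacetyl member; the gap, 0.2 kcal/mol, is too close to call.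

The change from M06-2X/def2-TZVP to ωB97M-V/def2-TZVP moves the methoxycarbonyl member's barrier by -0.9 kcal/mol and the trifluoroacetyl member's by -2.1 kcal/mol; with its sign, as the trifluoroacetyl member's barrier less the methoxycarbonyl member's, the gap reads +1.4 kcal/mol and then +0.2 kcal/mol: a move of 1.2 kcal/mol.

With 570 pairs of 377 reactions of this class counted, the sizes of the moves have these medians: 1.0 kcal/mol for a barrier, 0.4 kcal/mol for a gap; for eight of ten gaps the move is 0.8 kcal/mol or less; where the gap is called at M06-2X/def2-TZVP, in 402 pairs, the order holds at ωB97M-V/def2-TZVP in 358, turns in none and is too close to call in 44; this pair is one of those counted.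

If a further pair of this class is in question, the estimate of the gap at ωB97M-V/def2-TZVP is the gap at M06-2X/def2-TZVP, to within 0.8 kcal/mol in eight cases of ten; a single barrier is another matter: its median move, 1.0 kcal/mol, is at least twice the gap's, 0.4 kcal/mol; none of these numbers says how accurate either level is.

Worked on this pair: a move of 1.2 kcal/mol, beyond the allowance of 0.8 kcal/mol; and the order that is called at M06-2X/def2-TZVP cannot be called at ωB97M-V/def2-TZVP.

How often such an estimate holds was counted on some computed cases of the class; for further cases it may hold less often.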